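Read the groups off the drawing: `CC(=O)c1ccc([C:9]2=[CH:4][CH:6]=[CH:5][C@@H:2]2[SiH3:8])cc1>>CC(=O)c1ccc([C@@:9]2([SiH3:8])[CH:4]=[CH:6][CH:5]=[CH:2]2)cc1`. On the left, C2 is the saturated carbon of the ring, and it carries a silyl group and one hydrogen. Its neighbour C9 carries no hydrogen. It bears a phenyl ring instead, and that phenyl ring has an acetyl group para to its link with C9. The other ring carbons, C4, C6 and C5, each carry one hydrogen and nothing else. In the reactant, then, the silyl group and the acetyl-bearing phenyl ring stand on adjacent ring carbons. On the right, both stand on C9. As drawn, from left to right, this step is a [1,5]-sigmatropic shift of a silyl group around a cyclopentadiene ring.

The reactant is a substituted cyclopentadiene: a ring of five carbons with two carbon-carbon double bonds and one saturated carbon. Follow the silicon. Si8 is attached to C2 on the left, and Si8-C2 breaks. The new bond Si8-C9 forms at the neighbouring carbon, which takes the silyl group one ring position along, from C2 to C9. Nothing leaves and nothing arrives, as reactant and product hold the same atoms. The hydrogen on C2 stays on C2, and the phenyl ring with its acetyl group stays on C9.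

Now the ring bonds. In the reactant the double bonds are C9-C4 and C6-C5. In the product they are C4-C6 and C2-C5. C9-C4 drops to a single bond, and C6-C5 drops to a single bond as well. C2-C5 rises to a double bond, and C4-C6 rises to a double bond too. All five ring carbons take part in these changes, while the phenyl ring and the acetyl group take part in none of them.

The product is again a cyclopentadiene. C9 is now its saturated carbon, with the silyl group and the phenyl ring on it and no hydrogen. C2 is now a double-bonded ring carbon that keeps its one hydrogen and has lost its silyl group.

At B3LYP-D3(BJ)/def2-SVP in the gas phase: electronic energies, counted from the minimum at the reactant end of the path; a bond's progress is the share made of its change in Wiberg bond order between the path's two ends. 17.3 kcal/mol is the barrier, +7.9 kcal/mol the reaction energy. At the saddle point Si8-C9 measures 2.17 Å (bond order 0.41) and Si8-C2 measures 2.19 Å (bond order 0.40). 54%: so far, on the mean, the two forming and breaking bonds have come at the saddle point; over 152 steps of the class, computed alike, the median is 51%, and the middle eight tenths run from 49% to 54%: this step lies at the upper edge of that span, within a point of its end. Halved at the median of their reaction energies, +1.4 kcal/mol, these steps show a median of 50% at the saddle points of the half with the lower reaction energies and of 52% in the other half: in this class the bonds have come less far at the saddle points of the steps with the lower reaction energies; this step is of the half with the higher reaction energies. Three classes computed alike, in the order of their median reaction energies, each with that median and with the median of how far the bonds have come at its saddle points: a diimide reduction of an alkyne, 67 steps: -89.5 kcal/mol, 15%; a 1,3-dipolar cycloaddition of a diazo compound to an alkene, 657 steps: -23.3 kcal/mol, 34%; this step's class, 152 steps: +1.4 kcal/mol, 51%. On a next step of this step's class allow for 3 points to either side of the class's median: eight of ten or more of its steps lie within that; less far the lower that next step's reaction energy. At the more reliable ωB97M-V/def2-TZVP the median reaction energy for the 1,3-dipolar cycloaddition of a diazo compound to an alkene would be about -31 kcal/mol in place of -23.3 kcal/mol.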